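Let us begin with what the board shows, the reaction of the methyl member: `C[N:8]=[N+:4]=[N-:2].CC(=O)[C:7](C)=[CH2:3]>>CC(=O)[C@@:7]1(C)[N:2]=[N:4][N:8](C)[CH2:3]1`. The azide carries its methyl group on N8, and the partner `[CH2:3]=[C:7](C)C(C)=O` offers a bare methylene end at C3, while C7 bears a methyl group and the acetyl group. N8-C3 and N2-C7 form, and the product `CC(=O)[C@:7]1(C)[CH2:3][N:8](C)[N:4]=[N:2]1` holds a ring of five atoms. The second member starts from `C=C[N:8]=[N+:4]=[N-:2]`, with a vinyl group on N8 in place of the methyl group. The alkene partner stays as it is. We have made our one change directly on an atom that gains a bond.

What can we say from the structures alone? The forecaster reasoned that a methyl group would stay out of the azide pi system. It reasoned that a vinyl group would conjugate with that system and would slightly lower the nucleophilicity of N2 in the reactant. The forecaster pictured the azide bending on the way to the ring. It expected the vinyl group to stabilise that bent form. The forecaster judged the cost of bending to be the main part of the barrier. The forecaster expected the vinyl member to have the lower barrier, and it guessed a size for the gap.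

Unless the sentence names something else, read every energy as electronic energy at ωB97M-V/def2-TZVP on geometries from B3LYP-D3(BJ)/def2-SVP in the gas phase and every barrier as measured from the separated molecules. As to the order of the two members, the blind forecast that the vinyl member would have the lower barrier does not hold: the barrier in electronic energy above the separated molecules at ωB97M-V/def2-TZVP//B3LYP-D3(BJ)/def2-SVP in the gas phase for the methyl member, 16.4 kcal/mol, is lower than that for the vinyl member, 18.6 kcal/mol. The blind forecast of 1.5 kcal/mol for the gap by which the vinyl member would lie below the other, both barriers taken in electronic energy above the separated molecules at ωB97M-V/def2-TZVP//B3LYP-D3(BJ)/def2-SVP in the gas phase, came out 3.7 kcal/mol too large. From one member to the other, the calculation has it that the barrier in electronic energy above the separated molecules at ωB97M-V/def2-TZVP//B3LYP-D3(BJ)/def2-SVP in the gas phase of the vinyl member lies 2.2 kcal/mol above that of the methyl member.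

Now we look at each transition state. In the methyl member the reacting atoms form a ring of five atoms, s-cis at the carbonyl group on C7. The vinyl member has a ring of five atoms, s-cis at that group as well. The bond to ask about is N8-C3, on the atom we changed, and then N2-C7. The bond orders are of Wiberg's kind, in the IAO basis, at B3LYP-D3(BJ)/def2-SVP. The two members are about the same in the mean share of their change in bond order that the two forming bonds have made, the share of its change in bond order that N8-C3 has made and the share of its change in bond order that N2-C7 has made, all at the transition state.

How evenly do N8-C3 and N2-C7 change? The methyl member shows a synchronicity of 0.83 at the transition state of the methyl member, and the vinyl member shows a synchronicity of 0.88 at the transition state of the vinyl member. Where on the path do these saddle points sit? The transition state is early in both members.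

And where does the step end, with the ring closed? There the calculation has it that the reaction energy in electronic energy between the separate, relaxed molecules of the two sides at ωB97M-V/def2-TZVP//B3LYP-D3(BJ)/def2-SVP in the gas phase for the vinyl member, -32.2 kcal/mol, is lower than that for the methyl member, -30.7 kcal/mol.

One further pair of barriers completes the board: in the calculation, the barrier in electronic energy above the separated molecules at B3LYP-D3(BJ)/def2-SVP in the gas phase for the methyl member, 10.6 kcal/mol, is lower than that for the vinyl member, 11.9 kcal/mol.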